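The forecaster reasoned from what the drawing lacked: no catalyst, no charge separation and no radical pair. The reaction in question is `[CH2:5]=[CH2:9].C=N[C:2](=O)[CH2:7]C>>C=N[C:2](=O)[CH2:9][CH2:5][CH2:7]C`. Partner A is `C=N[C:2](=O)[CH2:7]C`, which bears C2 and C7, and partner B is `[CH2:5]=[CH2:9]`, which bears C5 and C9. C2 is the carbonyl carbon, bonded to the nitrogen of the imine group, and C7 is the methylene carbon of the ethyl group attached to it. In this step C7-C2 breaks, C9-C2 and C5-C7 form, and C9-C5 drops to a single bond, so the ethylene carbons end up spliced between the carbonyl carbon and the old methylene carbon.

The forecaster reasoned that the path must be a direct four-centre shift of two sigma and two pi electrons. It reasoned that such a shift has no favourable orbital pathway. The forecaster expected the barrier to go largely into stretching the acyl-alkyl bond and bending the alkene carbons at once. The forecaster thought the substituents would do little to help. The carbonyl and the attached imine group might make C2 somewhat electrophilic, but the methyl group on C7 should offer no stabilization. The unsubstituted alkene should add no polarization that would favour a lopsided route. The forecaster pictured a tight, rectangular and nearly synchronous transition state. The breaking C7-C2 should be clearly stretched, and the forming C5-C7 should be a new sigma bond that would still be incomplete. The forecaster guessed a figure for the barrier and one for each of these two lengths. The forecaster concluded that breaking and forming would be equally advanced and that the transition state would be central.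

Now for what the calculation gives. The path runs in one stage, through a saddle point with a single imaginary frequency of 919i cm-1. The next question is what it costs to get there. Unless something else is named, an energy here is an electronic energy at ωB97M-V/def2-TZVP on geometries from B3LYP-D3(BJ)/def2-SVP in the gas phase, and a barrier is counted from the complex of the two partners. The climb divides into what each partner pays to reach its shape at the saddle point and what the two do for each other once they are there. The 62.5 kcal/mol of electronic energy to distort partner A, the 9.9 kcal/mol of electronic energy to distort partner B and the electronic interaction energy of -0.2 kcal/mol between them add up to the barrier of 72.2 kcal/mol in electronic energy above the separated molecules at B3LYP-D3(BJ)/def2-SVP in the gas phase. For the step as drawn, the calculation then arrives at a barrier in electronic energy above the complex of the two partners at ωB97M-V/def2-TZVP//B3LYP-D3(BJ)/def2-SVP in the gas phase that comes to 77.8 kcal/mol. The blind forecast of 70.0 kcal/mol for the barrier in electronic energy above the complex of the two partners at ωB97M-V/def2-TZVP//B3LYP-D3(BJ)/def2-SVP in the gas phase came out 7.8 kcal/mol too low. The far side of the saddle point leads to the product, with a reaction energy in electronic energy between the minima at the two ends of the path at ωB97M-V/def2-TZVP//B3LYP-D3(BJ)/def2-SVP in the gas phase that comes to -22.8 kcal/mol. Among the frontier orbitals of the two partners, the gap from the HOMO of partner B to the LUMO of partner A at B3LYP-D3(BJ)/def2-SVP, 6.0 eV, is smaller than the gap from the HOMO of partner A to the LUMO of partner B at B3LYP-D3(BJ)/def2-SVP, 7.1 eV.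

Now the shape of the saddle point, where C2, C7, C5 and C9 form a ring of four atoms. The product has a C5-C7 distance of 1.53 Å at the product end of the path, and the optimised structure at the saddle point has a C5-C7 distance of 2.27 Å at the transition state. The forecast of 2.20 Å for C5-C7 came out 0.07 Å too short, which counts as a hit. The bond being broken starts from a C7-C2 distance of 1.51 Å at the reactant end of the path and stands at a C7-C2 distance of 1.89 Å at the transition state. The forecast of 2.12 Å for C7-C2 came out 0.23 Å too long. The third length belongs to the bond at the carbonyl carbon, with a C9-C2 distance of 1.70 Å against a C9-C2 distance of 1.51 Å at the product end of the path. The motion across the saddle point is shared among these three bonds. C7-C2 makes up 52% of the stretching of the three forming and breaking bonds in the imaginary mode, and C9-C2 makes up 37% of the stretching of the three forming and breaking bonds in the imaginary mode. C5-C7 makes up 11% of the stretching of the three forming and breaking bonds in the imaginary mode.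

For the last question, the charges are IAO charges and the bond orders are of Wiberg's kind, in the IAO basis, at B3LYP-D3(BJ)/def2-SVP. The saddle point carries a C9-C2 bond order of 0.65 at the transition state, a C5-C7 bond order of 0.25 and a C7-C2 bond order of 0.54. The old double bond stands at a C9-C5 bond order of 1.23. Set against the full change from start to finish, C9-C2 has made 67% of its change in bond order and C5-C7 has made 25% of its change in bond order. For the bond being broken, C7-C2 has made 45% of its change in bond order. Between the two new bonds, C9-C2 is further along than C5-C7 at the transition state. The saddle point is thus less rectangular and less synchronous than the forecaster pictured. On average the three forming and breaking bonds stand at 45% of their change in bond order at the transition state. The blind forecast that the transition state would be central holds: the saddle point is central.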